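Two new bonds have to be made in `COc1cccc(/[CH:2]=[N+:5](/C)[O-:1])c1.FC(F)(F)[C:8]#[CH:9]>>COc1cccc([C@H:2]2[N:5](C)[O:1][C:8](C(F)(F)F)=[CH:9]2)c1`: C2-C9 and O1-C8. Take the left-hand side first. C2 is the carbon of the nitrone: it carries one hydrogen and the benzene ring with its methoxy group, and it is double-bonded to N5. N5 bears a methyl group and the formal positive charge, and O1, bonded to N5, bears the formal negative charge. In the partner, C8 carries the trifluoromethyl group, C9 carries one hydrogen, and a triple bond joins the two. Notice which ends meet: C2 goes to C9, the carbon with the hydrogen, and O1 goes to C8, the carbon with the trifluoromethyl group.

Now the right-hand side. C2-N5 drops to a single bond, and C9-C8 stands there as a double bond. No bond is drawn as breaking outright. Count round the new ring and you reach five atoms. Walk it with me: O1, N5, C2, C9, C8, and back to O1. C2 keeps its hydrogen and its benzene ring, N5 its methyl group, and C8 its trifluoromethyl group.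

As drawn, from left to right, this step is a 1,3-dipolar cycloaddition of a nitrone to an alkyne.

Let us walk the path from the reactant end, and for that you need two conventions. Here the level is B3LYP-D3(BJ)/def2-SVP in the gas phase, energies are told in electronic energy and a barrier is measured from the complex of the two partners, save where something else is named. The bond orders are of Wiberg's kind, in the IAO basis. The path has a single stage.

Keep your eye on C2 and C9, and on O1 and C8. Once 26% of the stretch of the path in which the bonds change lies behind, the electronic energy at B3LYP-D3(BJ)/def2-SVP in the gas phase has come to 10.9 kcal/mol above the complex of the two partners; C2-C9 measures 2.44 Å (bond order 0.15), O1-C8 measures 2.20 Å (0.17).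

Where does the transition state lie? The transition state is reached at 44% of the stretch of the path in which the bonds change. And how high does it stand? The calculation gives a barrier that comes to 14.1 kcal/mol in electronic energy above the complex of the two partners at B3LYP-D3(BJ)/def2-SVP in the gas phase. Beside it you have a barrier that comes to 15.6 kcal/mol in electronic energy above the complex of the two partners at ωB97M-V/def2-TZVP//B3LYP-D3(BJ)/def2-SVP in the gas phase.

Now, how far has the pair of forming bonds come at the transition state? At the transition state the two forming bonds stand, on average, at 33% of their change in bond order; under 40% counts as early and over 60% as late, so it is early; the per cent of the stretch measures something else, the place on the way.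

Go on over the top, and turn once again to C2-C9 and O1-C8. Once 73% of the stretch of the path in which the bonds change lies behind, the electronic energy at B3LYP-D3(BJ)/def2-SVP in the gas phase has come to 0.5 kcal/mol below the complex of the two partners; C2-C9 measures 1.86 Å (bond order 0.74), O1-C8 measures 1.71 Å (0.73). At 73% of that stretch the path is not yet at its end: the energy there lies 38.0 kcal/mol above the minimum at the product end of the path. The calculation finds a reaction energy of -38.5 kcal/mol in electronic energy between the minima at the two ends of the path at B3LYP-D3(BJ)/def2-SVP in the gas phase.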